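Look at what you have on the board today: two starting structures and two ways of joining them. Take the dipole `[CH:5]#[N+:4][S-:8]`. Its carbon end is C5, N4 stands in the middle with the positive formal charge, and S8 at the other end carries the negative one. Its partner is `C/[CH:9]=[N:7]/c1ccccc1`, where C9 bears the methyl group, N7 bears the phenyl ring, and a double bond joins the two.

How many ways can these ends meet? Two: each end of the dipole can meet either end of that double bond. In one pairing, the carbon to dipole sulfur path, you draw `[CH:5]#[N+:4][S-:8].C/[CH:9]=[N:7]/c1ccccc1>>C[C@H:9]1[S:8][N:4]=[CH:5][N:7]1c1ccccc1` and arrive at `C[C@H:9]1[S:8][N:4]=[CH:5][N:7]1c1ccccc1`. Here C5-N7 forms and S8-C9 forms. In the other pairing you draw `[CH:5]#[N+:4][S-:8].C/[CH:9]=[N:7]/c1ccccc1>>C[C@@H:9]1[CH:5]=[N:4][S:8][N:7]1c1ccccc1` and arrive at `C[C@@H:9]1[CH:5]=[N:4][S:8][N:7]1c1ccccc1`. Here C5-C9 forms and S8-N7 forms. The carbon to dipole carbon path: this way round is one of two ways in which these two partners could add; calculation alone does not settle which way such partners take in an experiment.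

Now compare the two drawings. On each side, the bond between N7 and C9 drops to a single bond, and the triple bond between C5 and N4 drops to a double bond. Each product is a ring holding C5, N4, S8, C9 and N7. What differs is the neighbour: S8 sits beside C9 in one ring and beside N7 in the other.

Three questions are open for you. What do the new bonds look like at each transition state? How high is each barrier? Which path does the calculation favour?

Start with the carbon to dipole sulfur path. The optimised structure shows lengths of 2.02 Å for C5-N7 and 2.89 Å for S8-C9 at the transition state of the carbon to dipole sulfur path. You also want the bond orders here, and a word on what they are: the bond orders are of Wiberg's kind, in the IAO basis, at B3LYP-D3(BJ)/def2-SVP. With that in hand, C5-N7 stands at 29% of its change in bond order at the transition state of the carbon to dipole sulfur path, and S8-C9 stands at 19% of its change in bond order.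

Turn now to the carbon to dipole carbon path. Its optimised structure shows lengths of 2.05 Å for C5-C9 and 2.76 Å for S8-N7 at the transition state of the carbon to dipole carbon path. In bond order, C5-C9 stands at 41% of its change in bond order, and S8-N7 stands at 24% of its change in bond order.

Next come the energies, and you need their setting: the setting, unless another is named: electronic energy, ωB97M-V/def2-TZVP//B3LYP-D3(BJ)/def2-SVP, the gas phase; a barrier is measured from the separated molecules. What about the two barriers? Going from the carbon to dipole sulfur path to the carbon to dipole carbon path raises the barrier in electronic energy above the separated molecules at ωB97M-V/def2-TZVP//B3LYP-D3(BJ)/def2-SVP in the gas phase by 13.9 kcal/mol, from 2.7 kcal/mol to 16.6 kcal/mol. The verdict of the calculation is plain: the carbon to dipole sulfur path is favoured over the carbon to dipole carbon path, of the paths computed.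

And the products on each side? The reaction energy in electronic energy between the separate, relaxed molecules of the two sides at ωB97M-V/def2-TZVP//B3LYP-D3(BJ)/def2-SVP in the gas phase on the carbon to dipole carbon path, -35.4 kcal/mol, is higher than that on the carbon to dipole sulfur path, -49.1 kcal/mol.

What sets the two transition states apart? Ask where they stand along their paths. The transition state is early in both paths. Then ask about the pair of new bonds on the second path: which one has come further? At the transition state of the carbon to dipole carbon path, C5-C9 is further along than S8-N7.

One last check for you to judge: how do the barriers look at the level of the geometries? The barrier in electronic energy above the separated molecules at B3LYP-D3(BJ)/def2-SVP in the gas phase on the carbon to dipole carbon path, 9.6 kcal/mol, is higher than that on the carbon to dipole sulfur path, -1.2 kcal/mol.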